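Question: for the ring closure `C[c:6]1[n:7][nH][c:3](O)[cH:5]1>>C[C:6]1=[CH:5][C:3]2(O)N[N:7]12`, follow the reacting atoms along the computed path and state where the transition state lies and how high the barrier is.

Answer. Begin at the reactant end, with every bond still as drawn. The reactant `C[c:6]1[n:7][nH][c:3](O)[cH:5]1` is a five-membered ring that holds two neighbouring nitrogen atoms. N7 is the ring nitrogen that carries no hydrogen, and it is bonded to C6, the carbon that bears the methyl group. C6 is bonded to C5, which carries one hydrogen, and C5 is bonded to C3, the carbon that bears the hydroxyl group. The second nitrogen, the one with a hydrogen on it, links C3 back to N7. C3 and N7 therefore stand across the ring from each other, each a neighbour of that nitrogen, and are themselves unbonded.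

The product `C[C:6]1=[CH:5][C:3]2(O)N[N:7]12` is bicyclic. One new bond, C3-N7, forms. It cuts the old ring into a three-membered ring made of C3, N7 and the nitrogen that bears the hydrogen, and a four-membered ring made of C3, C5, C6 and N7. In the drawing of the product a double bond stands between C6 and C5, while C3 has four single bonds and N7 has three. At the transition state C3 and N7 form a ring of three atoms with the nitrogen that bears the hydrogen, while the reacting atoms C3, C5, C6 and N7 form the four-membered ring.

Three questions are open. How does the distance between C3 and N7 run along the path? Where on the path does the energy reach its top? How high is that top?

Two conventions come before the numbers. For the bonding, by bond order is meant the Wiberg bond order in the IAO basis, by charge the IAO charge. For the energies, barriers are counted from the minimum at the reactant end of the path; unless something else is named they are given in electronic energy, in the gas phase, at B3LYP-D3(BJ)/def2-SVP.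

The thing to look at near the start of the stretch is the gap across the ring between C3 and N7, and the energy of the molecule at that gap. The calculation finds that at 8% of the stretch of the path in which the bonds change the electronic energy at B3LYP-D3(BJ)/def2-SVP in the gas phase is 88.0 kcal/mol above the minimum at the reactant end of the path, with C3-N7 at 1.97 Å (bond order 0.21).

Next comes the question of the top. On this path the transition state lies at 40% of the stretch of the path in which the bonds change. For the new bond itself, C3-N7 reaches half of its change at 43% of that stretch. As to the overall form, the path has a single stage.

The same gap is then worth a look at a point beyond the top. There, at 49% of the stretch of the path in which the bonds change the electronic energy at B3LYP-D3(BJ)/def2-SVP in the gas phase is 93.2 kcal/mol above the minimum at the reactant end of the path, with C3-N7 at 1.76 Å (bond order 0.57).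

What remains is the height. The path's own level yields a 93.6 kcal/mol barrier in electronic energy above the minimum at the reactant end of the path at B3LYP-D3(BJ)/def2-SVP in the gas phase. The single-point energies on the same geometries give an 88.2 kcal/mol barrier in electronic energy above the minimum at the reactant end of the path at ωB97M-V/def2-TZVP//B3LYP-D3(BJ)/def2-SVP in the gas phase.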